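Question: for the step `[H]/N=C(N)/[C:8](N)=[C:5](/[OH:1])[NH2:9]>>[H]/N=C(\N)[C:8](N)([OH:1])[C-:5]=[NH2+:9]`, how high is the barrier, how long are the two changing carbon-oxygen bonds at the transition state, and where on the path does that transition state stand?

The forecaster thought at once of a shift of the hydroxyl group from one carbon of the double bond to its neighbour. The drawn structures show what that means. In the reactant `[H]/N=C(N)/[C:8](N)=[C:5](/[OH:1])[NH2:9]`, C5 carries the hydroxyl oxygen O1 and the amino nitrogen N9, and C8 carries an amino group and the amidine carbon. In the product `[H]/N=C(\N)[C:8](N)([OH:1])[C-:5]=[NH2+:9]`, O1 stands on C8, which now has four single bonds. C5 keeps only C8 and N9 as neighbours and is drawn with a negative formal charge next to a positively charged N9. Two bonds are exchanged in this step: C8-O1 forms and C5-O1 breaks. The reacting atoms O1, C5 and C8 make up a ring of three atoms at the transition state.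

The forecaster pictured the oxygen bridging the two carbons with both contacts partial. It reasoned that the product would lie high above the conjugated reactant. The forecaster argued that a step of this kind should have a transition state close to the product in shape. The new bond to C8 was expected to be already rather short, and the old bond to C5 was expected to be substantially stretched. For the barrier, the forecaster assumed that the way back from the product should cost almost nothing. It reasoned that the climb should therefore exceed the energy difference between the two ends only by a small increment.

Now the calculation, geometry before energy. At the start the calculation gives a C5-O1 distance of 1.34 Å at the reactant end of the path, and at the other end it gives a C8-O1 distance of 1.42 Å at the product end of the path. Between these two lies a saddle point with a single imaginary frequency of 376i cm-1. There the calculation finds C8-O1 at 1.86 Å and C5-O1 at 1.69 Å at the transition state. In the motion along that mode, of the stretching of the two forming and breaking bonds in the imaginary mode, C8-O1 makes up 50%.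

How far the exchange of bonds has gone can be read from bond orders; by bond order is meant the Wiberg bond order in the IAO basis, by charge the IAO charge, at B3LYP-D3(BJ)/def2-SVP. The calculation gives C8-O1 with a bond order of 0.41 at the transition state and C5-O1 with a bond order of 0.60. In terms of progress, on average the two forming and breaking bonds stand at 44% of their change in bond order. The two bonds beside the migrating group are described by C5-N9 with a bond order of 1.23 and C8-C5 with a bond order of 1.05. The charges tell where the electrons go: on the carbon that O1 leaves, the calculation gives a charge of 0.34 e on C5 at the reactant end of the path and a charge of -0.17 e on C5 at the transition state. On the carbon that receives O1, it gives a charge of -0.12 e on C8 at the reactant end of the path and a charge of 0.26 e on C8 at the transition state.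

The energies come next, and a convention is needed: what follows is electronic energy at M06-2X/def2-TZVP on geometries from B3LYP-D3(BJ)/def2-SVP in the gas phase wherever nothing else is named, with each barrier counted from the minimum at the reactant end of the path. The calculation gives a reaction energy of 38.6 kcal/mol in electronic energy between the minima at the two ends of the path at M06-2X/def2-TZVP//B3LYP-D3(BJ)/def2-SVP in the gas phase. For the climb to the saddle point it gives a barrier of 81.8 kcal/mol in electronic energy above the minimum at the reactant end of the path at M06-2X/def2-TZVP//B3LYP-D3(BJ)/def2-SVP in the gas phase. At this level, the way back from the product therefore costs more than the forecaster assumed.

The verdicts can be taken item by item. On the forming bond: the blind forecast of 1.75 Å for C8-O1 at the transition state came out 0.11 Å too short, which counts as a hit. On the breaking bond: the forecast of 1.95 Å for C5-O1 came out 0.26 Å too long. On the place of the saddle point along the path: the blind forecast that the transition state would be late does not hold: the transition state is central. On the height of the climb: the blind forecast of 55.0 kcal/mol for the barrier in electronic energy above the minimum at the reactant end of the path at M06-2X/def2-TZVP//B3LYP-D3(BJ)/def2-SVP in the gas phase came out 26.8 kcal/mol too low.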